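In `CC(=O)/[CH:9]=[N+:3](/C)[O-:5].C[C:8]#[C:1]Br>>CC(=O)[C@H:9]1[N:3](C)[O:5][C:8](C)=[C:1]1Br`, an acetyl group sits on C9, which also bears one hydrogen and is joined by a double bond to N3. N3 carries a methyl group and the formal positive charge. O5, bonded to N3, carries the formal negative charge. In the other molecule a triple bond joins C8, which bears a methyl group, to C1, which bears a bromine atom.

The step drawn here, read from left to right, is a 1,3-dipolar cycloaddition of a nitrone to an alkyne.

What does each molecule bring to the new bonds? The nitrone brings the three-atom chain C9, N3, O5, whose ends are C9 and O5. The alkyne brings the two atoms of its triple bond, C1 and C8.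

Which end meets which atom? C9 meets C1, the carbon with the bromine, and O5 meets C8, the carbon with the methyl group. So C9-C1 forms and O5-C8 forms.

What becomes of the multiple bonds? C9-N3 drops to a single bond. C1-C8, triple on the left of the arrow, becomes a double bond. N3-O5 is drawn single on both sides of the arrow.

How do the reacting atoms stand at the saddle point? They form a ring of five atoms: C9, N3, O5, C8 and C1.

What is new in the product? A five-membered ring now holds the nitrogen and the oxygen side by side. C9 is a stereocentre bearing the acetyl group and its hydrogen, C1 bears the bromine, C8 bears the methyl group and O5, and N3 is neutral, with its methyl group.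

Geometries from B3LYP-D3(BJ)/def2-SVP; on them electronic energies in the gas phase, barriers from the separated molecules. The barrier of this step: 8.4 kcal/mol at B3LYP-D3(BJ)/def2-SVP; 12.3 kcal/mol at B3LYP-D3(BJ)/def2-TZVP; the move, +3.9 kcal/mol. For that change the class's median is +4.6 kcal/mol over 194 steps computed alike; eight of ten lie between +3.8 kcal/mol and +5.4 kcal/mol; this step lies inside that span. In eight of ten or more of these steps the class's median, added to the barrier at B3LYP-D3(BJ)/def2-SVP, gave the barrier at B3LYP-D3(BJ)/def2-TZVP to within 0.8 kcal/mol: on a next step of the class computed alike allow for that much. For this step the sum is 13.0 kcal/mol and the barrier at B3LYP-D3(BJ)/def2-TZVP 12.3 kcal/mol: 0.7 kcal/mol apart, within the allowance.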